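In `[CH:1]#[N+:4][O-:2].CC[C:9]#[C:6]C(=O)OC>>CC[c:9]1[cH:1][n:4][o:2][c:6]1C(=O)OC`, C1 bears a single hydrogen, C9 bears an ethyl group and C6 bears a methyl ester group. As drawn, from left to right, this step is a 1,3-dipolar cycloaddition of a nitrile oxide to an alkyne.

The nitrile oxide `[CH:1]#[N+:4][O-:2]` is a chain of three heavy atoms: C1 is joined to N4 by a triple bond, and N4 is joined to O2 by a single bond. Its formal charges lie on the chain, positive on N4 and negative on O2. The alkyne `CC[C:9]#[C:6]C(=O)OC` has an internal triple bond, C9-C6, and neither of its two alkyne carbons carries a hydrogen. The ethyl group is attached to C9 through its methylene carbon. The ester group is attached to C6 through its carbonyl carbon, which also bears the methoxy group and the carbonyl oxygen. The two ends of the chain each meet one alkyne carbon: C1 meets C9, the carbon with the ethyl group, and O2 meets C6, the carbon with the ester group. Two bonds form, C1-C9 and O2-C6. The triple bond C1-N4 drops to a double bond, and the triple bond C9-C6 drops to a double bond. The product `CC[c:9]1[cH:1][n:4][o:2][c:6]1C(=O)OC` holds a new five-membered ring of C1, N4, O2, C6 and C9, and the formal charges are gone. In that ring C1 keeps its hydrogen, C9 its ethyl group and C6 its ester group, while N4 and O2 bear no substituent.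

On geometries from B3LYP-D3(BJ)/def2-SVP throughout: electronic energies in the gas phase, with barriers from the separated molecules. The barrier of this step: 18.7 kcal/mol at M06-2X/def2-TZVP; 16.3 kcal/mol at ωB97M-V/def2-TZVP; the move, -2.4 kcal/mol. The class's own record, 107 steps computed alike: a median move of -2.9 kcal/mol, eight of ten from -3.8 kcal/mol to -1.5 kcal/mol: this step lies inside that span. Add the class's median to a barrier at M06-2X/def2-TZVP: in eight of ten or more of these steps the sum lay within 1.4 kcal/mol of the barrier at ωB97M-V/def2-TZVP; on a next step of the class allow for as much. On this step itself 18.7 kcal/mol with the median added gives 15.8 kcal/mol, 0.5 kcal/mol from the 16.3 kcal/mol at ωB97M-V/def2-TZVP: within that allowance.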